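On seeing `N[CH2:5][NH:7][CH3:8]`, the forecaster thought of two hydrogens that leave as a pair. H5 sits on C5, the carbon that carries the amino group, and H8 sits on the methyl carbon C8; N7 stands between the two carbons. C5-H5 breaks, C8-H8 breaks and H5-H8 forms. The products as drawn are `N[CH-:5][NH+:7]=[CH2:8]` and `[H][H]`, the former with a formal negative charge on C5 and a formal positive charge on N7.

Where would the transition state lie along the way? The forecaster reasoned that a charge-separated product without a surrounding medium should lie high above the neutral reactant. It reasoned that the saddle point would therefore stand toward the product side.

How stretched would the two bonds from carbon to hydrogen be? The forecaster argued that both would have to give way substantially before the bonding between the two hydrogens could pay anything back. It expected H5 to leave as the hydride-like partner and H8 as the proton-like one, and it expected C5-H5 to be the slightly longer of the two.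

How high would the barrier be? The forecaster thought that the lone pairs on the two nitrogens would help somewhat with the developing charges. It judged that this help could not make up for the cost of the product, and it expected a correspondingly high barrier.

Now the geometry. The reacting atoms form a ring of five atoms at the saddle point, which has a single imaginary frequency of 648i cm-1. On the aminated carbon, the bond starts from a C5-H5 distance of 1.11 Å at the reactant end of the path, and the optimised saddle point has a C5-H5 distance of 1.87 Å at the transition state. The forecast of 1.55 Å for C5-H5 is 0.32 Å shorter than the calculated value.

The methyl side is next. There the calculation finds a C8-H8 distance of 1.11 Å at the reactant end of the path and a C8-H8 distance of 1.72 Å at the transition state. For this second bond, the forecast of 1.48 Å for C8-H8 is 0.24 Å shorter than the calculated value. Between the two hydrogens the saddle point shows an H5-H8 distance of 0.89 Å, set against an H5-H8 distance of 0.77 Å at the product end of the path.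

How far have the bonds come? For what follows, bond orders are Wiberg bond orders in the IAO basis and charges are IAO charges, at B3LYP-D3(BJ)/def2-SVP. C5-H5 has made 76% of its change in bond order at the transition state, and C8-H8 has made 71% of its change in bond order. H5-H8 has made 69% of its change in bond order. On average the three forming and breaking bonds stand at 72% of their change in bond order. As to the position of the saddle point, the blind forecast that the transition state would be late holds: this is a late transition state.

What remains is the height. A word on convention: barriers are counted from the minimum at the reactant end of the path; unless something else is named they are given in electronic energy, in the gas phase, at ωB97M-V/def2-TZVP//B3LYP-D3(BJ)/def2-SVP. The products end lies at a reaction energy in electronic energy between the minima at the two ends of the path at ωB97M-V/def2-TZVP//B3LYP-D3(BJ)/def2-SVP in the gas phase that comes to 67.4 kcal/mol. The climb to the saddle point comes out as a barrier in electronic energy above the minimum at the reactant end of the path at ωB97M-V/def2-TZVP//B3LYP-D3(BJ)/def2-SVP in the gas phase that comes to 75.4 kcal/mol. On that height, the blind forecast of 108.0 kcal/mol for the barrier in electronic energy above the minimum at the reactant end of the path at ωB97M-V/def2-TZVP//B3LYP-D3(BJ)/def2-SVP in the gas phase lies 32.6 kcal/mol over the calculated value.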